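How far is the barrier of the following step corrected, and what margin belongs on a further step of its class? In `N#C[C:1]#[CH:7].C[BH:8]C>>C[B:8](C)[C:1](C#N)=[CH2:7]`, C1 of the alkyne `[CH:7]#[C:1]C#N` bears the cyano group and C7 bears the terminal hydrogen, while B8 of the borane `C[BH:8]C` bears two methyl groups and H8. As drawn, from left to right, this step is a hydroboration of an alkyne by a free monomeric borane, boron and hydrogen adding to one side over four centres. Two bonds form and one breaks: C1-B8 is the new bond to boron, C7-H8 is the new bond to hydrogen, and B8-H8 is lost. The triple bond C1-C7 drops to a double bond. In the product `[CH2:7]=[C:1](C#N)[B:8](C)C`, C1 bears boron and the cyano group, and C7 is a methylene end with two hydrogens. The two barriers told here count from the separated molecules; in this class two molecules meet at the saddle point; all at B3LYP-D3(BJ)/def2-SVP in the gas phase, the geometries and harmonic frequencies too. To the electronic barrier is added the change in zero-point energy, the energy that a molecule's vibrations keep even at absolute zero. This step's barrier goes from 5.4 kcal/mol in electronic energy to 7.0 kcal/mol with zero-point energy: by +1.6 kcal/mol. Among 76 steps of this class the correction runs from +0.1 kcal/mol to +2.2 kcal/mol in four cases of five, with +1.8 kcal/mol as its median; the step told here lies inside that range. With only the electronic barrier of a further step in hand: add 1.8 kcal/mol, keep 1.7 kcal/mol as margin; at least four of five counted steps lay inside. This step's own sum, 7.2 kcal/mol, misses the computed 7.0 kcal/mol by 0.2 kcal/mol: inside the margin.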